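Look at what sits on the reacting atoms in `CO[C:7]([O:4][C@H:5](c1ccc([N+](=O)[O-])cc1)[CH:1]=[CH2:9])=[CH2:6]>>CO[C:7](=[O:4])[CH2:6][CH2:9]/[CH:1]=[CH:5]/c1ccc([N+](=O)[O-])cc1`. What do you see? C7 carries a methoxy group, O4 and the methylene end C6. C5 carries O4, a nitrophenyl ring and C1, and C1 is doubly bonded to the methylene end C9. Which bonds must change? The new bond C6-C9 forms and O4-C5 breaks. C7-O4 rises to a double bond, and so does C5-C1. C6-C7 drops to a single bond, and so does C1-C9. At the saddle point the six atoms C6, C7, O4, C5, C1 and C9 form a ring that lies roughly as in the boat form of cyclohexane. The step drawn here, read from left to right, is a Claisen-type [3,3]-sigmatropic rearrangement of an allyl vinyl or allyl aryl ether, sulfide or amine.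

What would you forecast from the drawing alone? The forecaster reasoned that the ester carbonyl at C7 and O4 should be far more stable than the lost enol ether double bond. The new alkene between C1 and C5 was expected to gain from conjugation with the nitrophenyl ring. The forecaster concluded that the step should run downhill. For the climb, the aryl conjugation was expected to help the transition state as well. The forecaster judged that a boat should cost more than a chair through eclipsing across the forming bond and poorer orbital overlap. The nitrophenyl group on C5 was expected to add to that cost.

So how high is the climb? Unless something else is named, barriers are counted from the reactant at its lowest located minimum and given in electronic energy, in the gas phase, at ωB97M-V/def2-TZVP//B3LYP-D3(BJ)/def2-SVP. The calculation finds a barrier that comes to 24.9 kcal/mol in electronic energy above the reactant at its lowest located minimum at ωB97M-V/def2-TZVP//B3LYP-D3(BJ)/def2-SVP in the gas phase. The blind forecast of 27.0 kcal/mol for the barrier in electronic energy above the reactant at its lowest located minimum at ωB97M-V/def2-TZVP//B3LYP-D3(BJ)/def2-SVP in the gas phase came out 2.1 kcal/mol too high.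

Is that the only number for this saddle point? Take it through the kinds of energy. Zero-point energy is the vibrational energy that a molecule keeps even at absolute zero. On that count you have a barrier that comes to 23.5 kcal/mol in electronic energy with zero-point energy above the reactant at its lowest located minimum at ωB97M-V/def2-TZVP//B3LYP-D3(BJ)/def2-SVP in the gas phase. Enthalpy brings a barrier that comes to 23.4 kcal/mol in enthalpy above the reactant at its lowest located minimum at ωB97M-V/def2-TZVP//B3LYP-D3(BJ)/def2-SVP in the gas phase. The next rung is a barrier that comes to 24.0 kcal/mol in free energy (harmonic, 1 atm) above the reactant at its lowest located minimum at ωB97M-V/def2-TZVP//B3LYP-D3(BJ)/def2-SVP in the gas phase. A change of standard state brings a barrier that comes to 24.0 kcal/mol in free energy (harmonic, 1 M) above the reactant at its lowest located minimum at ωB97M-V/def2-TZVP//B3LYP-D3(BJ)/def2-SVP in the gas phase. Turn to the low modes and you meet a barrier that comes to 23.7 kcal/mol in free energy (low modes after Grimme, 1 atm) above the reactant at its lowest located minimum at ωB97M-V/def2-TZVP//B3LYP-D3(BJ)/def2-SVP in the gas phase. The last rung is a barrier that comes to 23.7 kcal/mol in free energy (low modes after Grimme, 1 M) above the reactant at its lowest located minimum at ωB97M-V/def2-TZVP//B3LYP-D3(BJ)/def2-SVP in the gas phase.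

Now keep the geometries and swap the method. On the geometries optimised at B3LYP-D3(BJ)/def2-SVP, the saddle point's and those of the minima on both sides, the barrier in electronic energy above the reactant at its lowest located minimum in the gas phase comes to 18.4 kcal/mol at B3LYP-D3(BJ)/def2-SVP, 21.8 kcal/mol at PBE0-D3(BJ)/def2-SVP, 24.2 kcal/mol at ωB97X-D/def2-TZVP and 24.9 kcal/mol at ωB97M-V/def2-TZVP. What does each swap amount to? Going from B3LYP-D3(BJ)/def2-SVP to PBE0-D3(BJ)/def2-SVP//B3LYP-D3(BJ)/def2-SVP, in electronic energy in the gas phase, raises the barrier, counted from the reactant at its lowest located minimum, by 3.4 kcal/mol. Next, going from B3LYP-D3(BJ)/def2-SVP to ωB97X-D/def2-TZVP//B3LYP-D3(BJ)/def2-SVP, in electronic energy in the gas phase, raises the barrier, counted from the reactant at its lowest located minimum, by 5.8 kcal/mol.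

And a continuum around the molecule? At B3LYP-D3(BJ)/def2-SVP, in electronic energy, a conductor-like polarizable continuum model of acetonitrile in place of the gas phase moves the barrier, counted from the reactant at its lowest located minimum, by 0.8 kcal/mol: the two values count as about the same. With a second model, at B3LYP-D3(BJ)/def2-SVP, in electronic energy, the SMD (solvation model based on density) continuum model of acetonitrile in place of the gas phase moves the barrier, counted from the reactant at its lowest located minimum, by 0.7 kcal/mol: the two values count as about the same. Then, at B3LYP-D3(BJ)/def2-SVP, in electronic energy, a conductor-like polarizable continuum model of toluene in place of the gas phase moves the barrier, counted from the reactant at its lowest located minimum, by 0.4 kcal/mol: the two values count as about the same. Finally, at B3LYP-D3(BJ)/def2-SVP, in electronic energy, the SMD (solvation model based on density) continuum model of toluene in place of the gas phase moves the barrier, counted from the reactant at its lowest located minimum, by 0.4 kcal/mol: the two values count as about the same.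

Where does the step lead? The path ends with a -40.5 kcal/mol reaction energy in electronic energy between the minima at the two ends of the path at ωB97M-V/def2-TZVP//B3LYP-D3(BJ)/def2-SVP in the gas phase. The geometry's own method has a -41.6 kcal/mol reaction energy in electronic energy between the minima at the two ends of the path at B3LYP-D3(BJ)/def2-SVP in the gas phase. A third figure is a -38.7 kcal/mol reaction energy in electronic energy between the reactant and the product, each at its lowest located minimum at ωB97M-V/def2-TZVP//B3LYP-D3(BJ)/def2-SVP in the gas phase. The blind forecast of -25.0 kcal/mol for the reaction energy in electronic energy between the reactant and the product, each at its lowest located minimum at ωB97M-V/def2-TZVP//B3LYP-D3(BJ)/def2-SVP in the gas phase came out 13.7 kcal/mol too high.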